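Here is the reaction as drawn; read the groups on and next to its reacting atoms straight off it: `O=[C:3]1[CH2:8][CH2:6][N:9]1C1CCC1>>O=[C:3]=[N:9]C1CCC1.[CH2:8]=[CH2:6]`. As drawn, from left to right, this step is a [2+2] cycloreversion of a beta-lactam to an alkene and an isocyanate.

What sits at C3? A carbonyl oxygen is double-bonded to it, with N9 on one side and the methylene carbon C8 on the other, so C3 is the carbon of an amide group and bears no hydrogen. And at N9? You find three single bonds and no hydrogen: one to C3, one to the methylene carbon C6 and one to a cyclobutyl group. C8 and C6 each bear two hydrogens, and they are bonded to each other.

Now count the rings. The lactam ring has four members, running C3, C8, C6, N9 and back to C3. The cyclobutyl group is a second ring of four carbons, attached to N9 through one of them, and none of its bonds is on the list of bonds that change.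

Which bonds do change? Go round the lactam ring, and you meet a change at each of its four bonds. C8-C3 breaks. C6-N9 breaks. These two bonds stand opposite each other in the ring, so the ring comes apart into two fragments, one holding C8 and C6, the other holding C3 and N9. C8-C6 rises to a double bond. N9-C3 rises to a double bond.

What is new in the products? One molecule on the left gives two on the right. One is ethene, with its two methylene ends. The other is the isocyanate, in which C3 bears two double bonds, one to its oxygen and one to N9, while N9 bears C3 and the cyclobutyl group.

In this class one molecule passes through the saddle point; level, geometries and harmonic frequencies: B3LYP-D3(BJ)/def2-SVP; an ideal gas, 298.15 K, 1 atm; barriers count from the reactant at its lowest located minimum. The Gibbs free energy of activation is the electronic barrier plus the changes in zero-point energy and thermal enthalpy, plus the entropy term, which is minus the temperature times the change in entropy. 58.5 kcal/mol in electronic energy, 54.7 kcal/mol in free energy: a correction of -3.8 kcal/mol. By itself the entropy term is -1.0 kcal/mol: on one molecule's way to the saddle point, translation and nearly all rotation stay as they were. 43 reactions counted for the class: a median correction of -3.8 kcal/mol, four in five between -4.8 kcal/mol and -2.3 kcal/mol; here it lies inside that range. A margin of 1.5 kcal/mol around the electronic barrier less 3.8 kcal/mol took in at least four in five of these reactions: keep it for a further reaction. For this reaction the median correction gives 54.7 kcal/mol, the computed barrier 54.7 kcal/mol: a gap of 0.0 kcal/mol, inside the margin.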